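`FC(F)(F)[C:8]1=[CH:6][C@@H:1](C2CC2)[O:9]1>>FC(F)(F)[C:8](/[CH:6]=[CH:1]/C1CC1)=[O:9]`

`CC(=O)[C@H:1]1[CH:6]=[C:8](C(F)(F)F)[O:9]1>>CC(=O)/[CH:1]=[CH:6]/[C:8](C(F)(F)F)=[O:9]`

The two reactions shown share their class: either one, taken from left to right as drawn, is a four-electron ring opening of a 2H-oxete.

The cyclopropyl member and the acetyl member share their core: each left-hand side is a four-membered ring of three carbons and one oxygen, with one ring double bond and a trifluoromethyl group on a ring carbon. In both, the ring runs C1, C6, C8, O9 and back to C1; the double bond lies between C8 and C6, and the trifluoromethyl group stands on C8. Each right-hand side is an open chain with its atoms in the order O9, C8, C6, C1. The bond O9-C1 is gone, and the ring with it. C8-C6 drops to a single bond. C6-C1 rises to a double bond, and O9-C8 rises to a double bond. One group separates the two members: C1 bears a cyclopropyl group in the cyclopropyl member and an acetyl group in the acetyl member. That group stands directly on an atom whose bonds change, on both sides of each reaction: on the left C1 is a ring atom bound to O9, and on the right it is an end of the C6-C1 double bond.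

The four reaction energies are electronic energies, computed for the gas phase; lower means more negative or less positive, and a lower member is named only where the two differ by more than 1.0 kcal/mol; a reaction energy is, for both members, the difference between the reactant and the product, each at its lowest located minimum, left-hand side subtracted from right-hand side; at neither level is a structure relaxed again: reactants and products stand as optimised at B3LYP-D3(BJ)/def2-SVP.

At B3LYP-D3(BJ)/def2-SVP the cyclopropyl member shows a reaction energy of -30.8 kcal/mol, the acetyl member one of -28.6 kcal/mol: the cyclopropyl member is lower in reaction energy by 2.2 kcal/mol.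

At B3LYP-D3(BJ)/def2-TZVP the reaction energy of the cyclopropyl member is -31.8 kcal/mol and that of the acetyl member -28.9 kcal/mol; the cyclopropyl member's reaction energy is the lower of the two, by 2.9 kcal/mol.

On paper, the acetyl member's reaction forwards and the cyclopropyl member's backwards add up to an exchange, whose energy is the acetyl member's reaction energy less the cyclopropyl member's.

On going from B3LYP-D3(BJ)/def2-SVP to B3LYP-D3(BJ)/def2-TZVP the reaction energy of the cyclopropyl member shifts by -1.0 kcal/mol, the one of the acetyl member by -0.3 kcal/mol; that takes the difference from +2.2 kcal/mol to +2.9 kcal/mol: a change of 0.7 kcal/mol.

From 264 reactions of this class 368 pairs were formed and counted: one reaction energy shifts by 0.9 kcal/mol and a pair's difference by 0.6 kcal/mol (median sizes); in eight pairs out of ten the difference changes by 1.2 kcal/mol at most; 303 pairs can be ranked at B3LYP-D3(BJ)/def2-SVP, and at B3LYP-D3(BJ)/def2-TZVP the ranking is unchanged in 286, reversed in none and lost, as too close, in 17; that count includes this pair.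

For a pair of the class that was not counted, the difference at B3LYP-D3(BJ)/def2-SVP serves as the estimate at B3LYP-D3(BJ)/def2-TZVP, to within 1.2 kcal/mol eight times out of ten; the lower member stays the lower in 286 of 303 pairs that can be ranked; one reaction energy alone shifts by 0.9 kcal/mol in the median, more than the 0.6 kcal/mol of a difference but short of double; the 1.2 kcal/mol reflects how the differences scatter, not how accurate either level is.

The rule, applied to this pair, misses by 0.7 kcal/mol, within the 1.2 kcal/mol allowed; at B3LYP-D3(BJ)/def2-SVP as at B3LYP-D3(BJ)/def2-TZVP, the lower reaction energy belongs to the cyclopropyl member.

How often such an estimate holds was counted on some computed cases of the class; for further cases it may hold less often.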